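In `Cl[c:2]1o[cH:7][cH:6][cH:3]1` a chlorine sits on C2, one of the two ring carbons joined to the ring oxygen; the other, C7, bears a hydrogen, as do C3 and C6. In `CC(=O)/[CH:1]=[CH:9]/Cl` the acetyl group stands on C1 and a chlorine on C9, on opposite sides of the double bond. The product `CC(=O)[C@@H:1]1[C@@:2]2(Cl)O[C@H:7]([CH:6]=[CH:3]2)[C@H:9]1Cl` shows what has to happen. C2-C1 forms and C7-C9 forms, so the two chlorine-bearing carbons end up at different new bonds, and the acetyl-bearing carbon is joined to the chlorinated ring carbon. C2-C3 drops to a single bond, C6-C7 drops to a single bond, C1-C9 drops to a single bond, and C3-C6 rises to a double bond. At the saddle point the reacting atoms form a ring of six atoms, in the endo arrangement, with the acetyl carbonyl group s-cis to the C1-C9 double bond. How high is this saddle point, and how does the answer depend on the kind of energy quoted and on the place from which the climb is counted?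

A convention comes before any value: unless something else is named, an energy here is an electronic energy at ωB97M-V/def2-TZVP on geometries from B3LYP-D3(BJ)/def2-SVP in the gas phase, and a barrier is counted from the separated molecules. For this cycloaddition the calculation finds an 18.0 kcal/mol barrier in electronic energy above the separated molecules at ωB97M-V/def2-TZVP//B3LYP-D3(BJ)/def2-SVP in the gas phase. The kinds of energy are then taken in turn. With the vibrational ground level included, the same saddle point has a 19.1 kcal/mol barrier in electronic energy with zero-point energy above the separated molecules at ωB97M-V/def2-TZVP//B3LYP-D3(BJ)/def2-SVP in the gas phase. The thermal terms lead to an 18.5 kcal/mol barrier in enthalpy above the separated molecules at ωB97M-V/def2-TZVP//B3LYP-D3(BJ)/def2-SVP in the gas phase. The free energy of activation is the difference in free energy between the transition state and the chosen starting point, with enthalpy and entropy both contained in it at a stated temperature and standard state. In this kind of energy the climb comes out as a 32.7 kcal/mol barrier in free energy (harmonic, 1 atm) above the separated molecules at ωB97M-V/def2-TZVP//B3LYP-D3(BJ)/def2-SVP in the gas phase. How are the softest vibrations to be handled? With the alternative treatment the result is a 33.2 kcal/mol barrier in free energy (low modes after Grimme, 1 atm) above the separated molecules at ωB97M-V/def2-TZVP//B3LYP-D3(BJ)/def2-SVP in the gas phase. Which standard state is meant? With the harmonic treatment and the other standard state the step has a 30.8 kcal/mol barrier in free energy (harmonic, 1 M) above the separated molecules at ωB97M-V/def2-TZVP//B3LYP-D3(BJ)/def2-SVP in the gas phase.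

From where else can the climb be counted? With the second starting point the computed value is a 24.1 kcal/mol barrier in electronic energy above the complex of the two partners at ωB97M-V/def2-TZVP//B3LYP-D3(BJ)/def2-SVP in the gas phase. In free energy the corresponding quantity is a 26.8 kcal/mol barrier in free energy (harmonic, 1 M) above the complex of the two partners at ωB97M-V/def2-TZVP//B3LYP-D3(BJ)/def2-SVP in the gas phase.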